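`C/[N:6]=[C:5](\c1ccc(C#N)cc1)[O:8][C:9](C)=O>>C[N:6]([C:5](c1ccc(C#N)cc1)=[O:8])[C:9](C)=O`

`C[Si](C)(C)C/[C:5](=[N:6]\C)[O:8][C:9](C)=O>>C[Si](C)(C)C[C:5]([N:6](C)[C:9](C)=O)=[O:8]`

The two reactions drawn here belong to one class: read from left to right, each is a Mumm rearrangement.

The 4-cyanophenyl member and the (trimethylsilyl)methyl member share the same reacting core. In each reactant, C5 is doubly bonded to N6 and singly bonded to O8; N6 carries a methyl group, and O8 carries an acetyl group through its carbonyl carbon, C9. The chain of reacting atoms runs from N6 through C5 and O8 to C9, so two atoms separate N6 from C9. In both members, N6-C9 forms and O8-C9 breaks in the same step, and the acetyl group passes from O8 to N6. C5-O8 rises to a double bond, and C5-N6 drops to a single bond.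

The one group that differs stands on C5. In the 4-cyanophenyl member, C5 is attached to a carbon of a benzene ring that has a cyano group at the para position. In the (trimethylsilyl)methyl member, C5 is attached to a methylene carbon that bears a trimethylsilyl group. C5 is directly bonded to both N6 and O8, so the changed group sits next to these two atoms, at each of which a drawn bond forms or breaks.

Each product is an imide: N6 bears the methyl group, the acetyl group through C9, and the carbonyl carbon C5, which is doubly bonded to O8 and keeps the group of its member.

The geometries come from B3LYP-D3(BJ)/def2-SVP for both levels; either member's barrier starts from the reactant at its lowest located minimum; no lower barrier is named where the two lie within 1.0 kcal/mol; the kind of energy and the medium stay the same throughout: electronic energy, in the gas phase. The barriers at B3LYP-D3(BJ)/def2-SVP are 17.8 kcal/mol for the 4-cyanophenyl member and 17.7 kcal/mol for the (trimethylsilyl)methyl member; at 0.1 kcal/mol apart the two are too close to call. The 4-cyanophenyl member's barrier stands at 20.4 kcal/mol and the (trimethylsilyl)methyl member's at 18.7 kcal/mol at ωB97M-V/def2-TZVP: the (trimethylsilyl)methyl member has the lower one, by 1.7 kcal/mol. From B3LYP-D3(BJ)/def2-SVP to ωB97M-V/def2-TZVP the 4-cyanophenyl member's barrier moves by +2.6 kcal/mol and the (trimethylsilyl)methyl member's by +1.0 kcal/mol: the gap (the (trimethylsilyl)methyl member's barrier less the 4-cyanophenyl member's) goes from -0.1 kcal/mol to -1.7 kcal/mol and so moves by 1.6 kcal/mol. Across 136 counted pairs of 109 reactions in this class, the median size of a barrier's move is 1.9 kcal/mol, that of a gap's move 0.5 kcal/mol; 0.9 kcal/mol or less holds for eight of ten gaps; among the 70 pairs with a called gap at B3LYP-D3(BJ)/def2-SVP the order is the same at ωB97M-V/def2-TZVP for 63, the other way round for none and too close to call for 7; the count holds this pair too. With a further pair of the class in view, the gap at B3LYP-D3(BJ)/def2-SVP carries over to ωB97M-V/def2-TZVP as it is, within 0.9 kcal/mol in eight cases of ten; a single barrier is another matter: its median move, 1.9 kcal/mol, is at least twice the gap's, 0.5 kcal/mol; these numbers leave aside how near either level comes to the truth. This pair's gap moves by 1.6 kcal/mol, beyond the 0.9 kcal/mol that eight of ten keep; at B3LYP-D3(BJ)/def2-SVP the two are too close to call; at ωB97M-V/def2-TZVP the (trimethylsilyl)methyl member has the lower barrier.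

How often such an estimate holds was counted on some computed cases of the class; for further cases it may hold less often.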